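In `Fc1ccc(/[N:6]=[CH:9]/[O:2][c:7]2ccccc2)cc1>>Fc1ccc([N:6]([CH:9]=[O:2])[c:7]2ccccc2)cc1`, the bond C7-N6 has to be made and the bond C7-O2 has to be broken.

The step drawn here, read from left to right, is a Chapman rearrangement.

What is the molecule on the left? It is an imidate of phenol, with a short chain of O2, C9 and N6 at its core and a benzene ring at each end of that chain. C9 carries one hydrogen, a single bond to O2 and a double bond to N6. O2 links C9 to C7.

What sits at the reacting atoms beyond the chain? C7 is a ring carbon of a phenyl group, and that six-membered ring carries no substituent. N6 carries a para-fluorophenyl group: the fluorine stands on the ring carbon opposite the one bonded to N6. The hydrogen on C9 is the sole substituent at that carbon outside the chain.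

Which bonds change, and how? One bond forms and one breaks: C7-N6 forms and C7-O2 is lost, so the phenyl group passes from O2 to N6 with its ring intact. The two bonds of the chain stay in place and change their order. O2-C9 rises to a double bond, and C9-N6 drops to a single bond.

What is new on the right? The product is a formamide, an isomer of the reactant. Its new bond puts two different aryl groups on N6, beside the formyl carbon C9, and O2 is now a carbonyl oxygen.

The geometries come from B3LYP-D3(BJ)/def2-SVP; the barriers, electronic energies in the gas phase, count from the reactant at its lowest located minimum.

-3.5 kcal/mol: by so much this step's barrier moves from M06-2X/def2-TZVP, 48.7 kcal/mol, to ωB97M-V/def2-TZVP, 45.2 kcal/mol.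

Eight of ten of the 117 steps of its class computed alike show a move between -3.9 kcal/mol and -2.7 kcal/mol, with a median of -3.1 kcal/mol: this step lies inside that span.

Add the class's median to a barrier at M06-2X/def2-TZVP: in eight of ten or more of these steps the sum lay within 0.8 kcal/mol of the barrier at ωB97M-V/def2-TZVP; on a next step of the class allow for as much.

For this step the sum is 45.6 kcal/mol and the barrier at ωB97M-V/def2-TZVP 45.2 kcal/mol: 0.4 kcal/mol apart, within the allowance; taken as it is, the barrier at M06-2X/def2-TZVP misses that at ωB97M-V/def2-TZVP by 3.5 kcal/mol; this step is one of the 117 steps counted.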